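`N#Cc1cccc(-c2ccc(-[c:3]3[n:7][s:6][c:9](=O)[o:4]3)cc2)c1`

Which of the bonds C3-O4, S6-C9, C3-N7 and C9-O4 have to be made or broken in `N#Cc1cccc(-c2ccc(-[c:3]3[n:7][s:6][c:9](=O)[o:4]3)cc2)c1>>N#Cc1cccc(-c2ccc([C:3]#[N+:7][S-:6])cc2)c1.O=[C:9]=[O:4]`? As drawn, from left to right, this step is a loss of carbon dioxide from a 1,3,4-oxathiazol-2-one to a nitrile sulfide.

Two of them break: C3-O4 and S6-C9. The other two, C3-N7 and C9-O4, join the same atoms on both sides of the drawing and change in order. Every pair of atoms bonded in the products is already bonded in the reactant.

What is the reactant? It is a single molecule with three rings in a row. The five-membered ring of C3, N7, S6, C9 and O4 is the reacting part. A benzene ring stands on C3, and a second benzene ring stands para to C3 on the first. This outer ring bears a cyano group meta to the link between the two benzene rings. Both benzene rings and the cyano group are drawn alike on both sides.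

What sits at the reacting atoms? C3 bears the aryl group and lies between N7 and O4. N7 lies between C3 and S6, and S6 between N7 and C9. C9 bears the carbonyl oxygen outside the ring and is also joined to S6 and O4. None of the five ring atoms bears a hydrogen.

What do the two cuts leave? The ring comes apart into two molecules. One is carbon dioxide, in which C9-O4 rises to a double bond. The other has a new triple bond at C3-N7, with a formal positive charge on N7 and a formal negative charge on S6, now a terminal atom.

Geometries from B3LYP-D3(BJ)/def2-SVP; on them electronic energies in the gas phase, barriers from the reactant at its lowest located minimum. From B3LYP-D3(BJ)/def2-SVP to B3LYP-D3(BJ)/def2-TZVP this step's barrier goes from 34.1 kcal/mol to 33.5 kcal/mol: by -0.6 kcal/mol. Its class, 97 steps computed alike, has a median of -0.6 kcal/mol for that change, with eight of ten from -0.8 kcal/mol to -0.3 kcal/mol: this step lies inside that span. In eight of ten or more of these steps the class's median, added to the barrier at B3LYP-D3(BJ)/def2-SVP, gave the barrier at B3LYP-D3(BJ)/def2-TZVP to within 0.3 kcal/mol: on a next step of the class computed alike allow for that much. Held against this step: the sum, 33.5 kcal/mol, lies 0.0 kcal/mol from the barrier at B3LYP-D3(BJ)/def2-TZVP, 33.5 kcal/mol: inside the allowance. On the same geometries the more reliable ωB97M-V/def2-TZVP gives this step a barrier of 41.9 kcal/mol.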